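In `CC[C@:2]1(C(F)(F)F)[CH2:1][C:4](=O)[O:9]1>>CC[C:2](C(F)(F)F)=[CH2:1].O=[C:4]=[O:9]`, C2 bears an ethyl group and a trifluoromethyl group and is bonded to O9, while C1 is a methylene next to it and C4 is the carbonyl carbon. The reactant holds a four-membered ring. The step drawn here, read from left to right, is a loss of carbon dioxide from a beta-lactone ([2+2] cycloreversion to an alkene). C1-C4 breaks and C2-O9 breaks, C1-C2 rises to a double bond, and O9-C4 rises to a double bond.

The forecaster reasoned that the ethyl group would help to carry positive charge at C2. It reasoned that the trifluoromethyl group would oppose such charge on the same carbon. The forecaster expected the two effects to cancel in part, and it thought the barrier would sit a little above that of a simply substituted ring. For the energy of the whole step, the forecaster reasoned that opening the ring and forming carbon dioxide should outweigh the exchange of two single bonds for one carbon-carbon double bond. The forecaster expected the step to be clearly exothermic, and it thought the alkene product would trim that balance slightly.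

Throughout, energies are given in electronic energy at ωB97M-V/def2-TZVP//B3LYP-D3(BJ)/def2-SVP in the gas phase, unless something else is named, and a barrier is counted from the reactant at its lowest located minimum. The calculation places the saddle point of this step at a barrier of 44.6 kcal/mol in electronic energy above the reactant at its lowest located minimum at ωB97M-V/def2-TZVP//B3LYP-D3(BJ)/def2-SVP in the gas phase. The blind forecast of 36.0 kcal/mol for the barrier in electronic energy above the reactant at its lowest located minimum at ωB97M-V/def2-TZVP//B3LYP-D3(BJ)/def2-SVP in the gas phase was 8.6 kcal/mol too low.

One saddle point can carry several numbers, and the first entry beyond the bare figure is a barrier of 42.0 kcal/mol in electronic energy with zero-point energy above the reactant at its lowest located minimum at ωB97M-V/def2-TZVP//B3LYP-D3(BJ)/def2-SVP in the gas phase. The next entry is a barrier of 42.4 kcal/mol in enthalpy above the reactant at its lowest located minimum at ωB97M-V/def2-TZVP//B3LYP-D3(BJ)/def2-SVP in the gas phase. The free energy of activation is the difference in free energy between the saddle point and the starting minimum, the quantity that enters a rate expression. Its first value here is a barrier of 41.5 kcal/mol in free energy (harmonic, 1 atm) above the reactant at its lowest located minimum at ωB97M-V/def2-TZVP//B3LYP-D3(BJ)/def2-SVP in the gas phase. Treating the low modes differently gives a barrier of 41.6 kcal/mol in free energy (low modes after Grimme, 1 atm) above the reactant at its lowest located minimum at ωB97M-V/def2-TZVP//B3LYP-D3(BJ)/def2-SVP in the gas phase. Changing the standard state as well gives a barrier of 41.6 kcal/mol in free energy (low modes after Grimme, 1 M) above the reactant at its lowest located minimum at ωB97M-V/def2-TZVP//B3LYP-D3(BJ)/def2-SVP in the gas phase.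

The path also has a minimum of its own at the reactant end, and this offers a further place to start the count. Starting there, the step requires a barrier of 44.6 kcal/mol in electronic energy above the minimum at the reactant end of the path at ωB97M-V/def2-TZVP//B3LYP-D3(BJ)/def2-SVP in the gas phase.

At the far end of the step, the calculation arrives at a reaction energy of -11.6 kcal/mol in electronic energy between the minima at the two ends of the path at ωB97M-V/def2-TZVP//B3LYP-D3(BJ)/def2-SVP in the gas phase. The same two ends also carry a reaction energy of -13.8 kcal/mol in electronic energy between the minima at the two ends of the path at B3LYP-D3(BJ)/def2-SVP in the gas phase. The final figure for the step is a reaction energy of -8.3 kcal/mol in electronic energy between the separate, relaxed molecules of the two sides at ωB97M-V/def2-TZVP//B3LYP-D3(BJ)/def2-SVP in the gas phase. The blind forecast of -14.0 kcal/mol for the reaction energy in electronic energy between the separate, relaxed molecules of the two sides at ωB97M-V/def2-TZVP//B3LYP-D3(BJ)/def2-SVP in the gas phase was 5.7 kcal/mol too low.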